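`[Pd+:6]([c:5]1ccc2[nH]cc(C(=O)N/N=C/c3ccc(C)cc3)c(=O)c2c1)(<-[P:3](C)(C)c1ccccc1)<-[OH:1][B-:4](O)(O)[c:2]1cccs1`

Both sides of the step keep the same palladium atom Pd6, the same aromatic group held through C5, and the same oxygen O1, which stays bonded to Pd6 and to B4. That aromatic group is a quinolone with a ring nitrogen bearing hydrogen, a ring ketone, and a side chain running through an amide and a hydrazone to a benzene ring with a methyl group; this whole part of the molecule stands by during the step.

`[Pd+:6]([c:5]1ccc2[nH]cc(C(=O)N/N=C/c3ccc(C)cc3)c(=O)c2c1)(<-[P:3](C)(C)c1ccccc1)<-[OH:1][B-:4](O)(O)[c:2]1cccs1>>[Pd:6]([c:5]1ccc2[nH]cc(C(=O)N/N=C/c3ccc(C)cc3)c(=O)c2c1)(<-[P:3](C)(C)c1ccccc1)([c:2]1cccs1)<-[OH:1][B:4](O)O`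

The phosphine is dimethylphenylphosphine, bound through P3. On the left, the positive charge sits on the metal and the negative charge sits on B4, which holds its oxygens and a thiophene ring through C2. On the right, both charges are gone. The group that travels is the thiophene ring.

The step is a transmetalation from a bound boronate. Only this step of the coupling was computed, starting from the bound boronate. Pd6-C2 forms and C2-B4 breaks.

The drawing leaves several matters open. How are the groups arranged around Pd6 at the saddle point? How far has the transfer gone there? What happens to the oxygen bridge and to the geometry at boron? What does the step cost, and which side lies lower?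

At the saddle point C2 stands opposite P3, and O1 opposite C5. The travelling carbon comes first. Pd6-C2 is 2.35 Å before the step, 2.15 Å at the saddle point and 2.04 Å after the step. C2-B4 goes from 1.65 Å before the step to 2.02 Å at the saddle point. The bridge comes next. Pd6-O1 goes from 2.14 Å before the step to 2.17 Å at the saddle point. B4-O1 moves from 1.54 Å through 1.46 Å at the saddle point to 1.40 Å. The angle C2-Pd6-O1 moves from 68° through 79° at the saddle point to 88°. Boron itself ends the geometric account. The sum of the three oxygen-boron-oxygen angles at B4 is 330° before the step, 343° at the saddle point and 360° after the step.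

The energies remain. The medium is the gas phase, the energy electronic, the zero the starting minimum. Behind the numbers is a neural network potential, OrbMol v2, built to match ωB97M-V/def2-TZVPD; only one starting conformer was followed. This step carries a barrier of 11.8 kcal/mol. The two minima lie 0.4 kcal/mol apart, too little to call one the lower.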